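In `COC(=O)c1ccc([C@@:5]2(C(F)(F)F)[CH2:6][C:8](=O)[O:7]2)cc1>>COC(=O)c1ccc([C:5](C(F)(F)F)=[CH2:6])cc1.O=[C:8]=[O:7]`, the bonds C6-C8 and C5-O7 break, C6-C5 rises to a double bond and O7-C8 rises to a double bond, and no bond forms between atoms that were apart. The step drawn here, read from left to right, is a loss of carbon dioxide from a beta-lactone ([2+2] cycloreversion to an alkene). The reactant holds a four-membered ring. Its members are C5, C6, C8 and O7. C5 carries the trifluoromethyl group and a benzene ring with a methyl ester group in the para position; C6 is a methylene carbon; C8 is a carbonyl carbon with a second oxygen outside the ring. Breaking the two ring bonds leaves C5 and C6 as the alkene, with a methylene end at C6, while C8 departs with O7 and its carbonyl oxygen as carbon dioxide.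

The saddle point of this step and the minima on both sides were optimised at B3LYP-D3(BJ)/def2-SVP in gas phase, and every other level named here is a single point on those structures. How high is the barrier at the level of the optimisation? What reaction energy belongs to it? What happens to each number when the dispersion term is dropped, and when the basis set is replaced?

The level is B3LYP-D3(BJ)/def2-SVP in the gas phase and the energies are given in electronic energy, unless something else is named; a barrier is counted from the reactant at its lowest located minimum. For the step as drawn, the calculation finds a 38.4 kcal/mol barrier in electronic energy above the reactant at its lowest located minimum at B3LYP-D3(BJ)/def2-SVP in the gas phase. The reaction itself comes with a -10.4 kcal/mol reaction energy in electronic energy between the separate, relaxed molecules of the two sides at B3LYP-D3(BJ)/def2-SVP in the gas phase.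

Dropping the dispersion term and keeping the basis set is the first change of level. The step then has a 39.4 kcal/mol barrier in electronic energy above the reactant at its lowest located minimum at B3LYP/def2-SVP//B3LYP-D3(BJ)/def2-SVP in the gas phase. Its reaction energy entry is a -14.6 kcal/mol reaction energy in electronic energy between the separate, relaxed molecules of the two sides at B3LYP/def2-SVP//B3LYP-D3(BJ)/def2-SVP in the gas phase. At B3LYP-D3(BJ)/def2-SVP, in electronic energy, the D3(BJ) dispersion term moves the barrier, counted from the reactant at its lowest located minimum, by 1.0 kcal/mol, which counts as about the same.

The next two single points keep the dispersion term and replace the basis set. With the first replacement, the step has a 37.0 kcal/mol barrier in electronic energy above the reactant at its lowest located minimum at B3LYP-D3(BJ)/6-31G(d)//B3LYP-D3(BJ)/def2-SVP in the gas phase. The reaction comes with a -9.1 kcal/mol reaction energy in electronic energy between the separate, relaxed molecules of the two sides at B3LYP-D3(BJ)/6-31G(d)//B3LYP-D3(BJ)/def2-SVP in the gas phase. In short form, going from B3LYP-D3(BJ)/def2-SVP to B3LYP-D3(BJ)/6-31G(d)//B3LYP-D3(BJ)/def2-SVP, in electronic energy in the gas phase, lowers the barrier, counted from the reactant at its lowest located minimum, by 1.4 kcal/mol.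

The second replacement gives the step a 35.3 kcal/mol barrier in electronic energy above the reactant at its lowest located minimum at B3LYP-D3(BJ)/def2-TZVP//B3LYP-D3(BJ)/def2-SVP in the gas phase. The reaction comes with a -16.8 kcal/mol reaction energy in electronic energy between the separate, relaxed molecules of the two sides at B3LYP-D3(BJ)/def2-TZVP//B3LYP-D3(BJ)/def2-SVP in the gas phase. Against the level of the optimisation, going from B3LYP-D3(BJ)/def2-SVP to B3LYP-D3(BJ)/def2-TZVP//B3LYP-D3(BJ)/def2-SVP, in electronic energy in the gas phase, lowers the barrier, counted from the reactant at its lowest located minimum, by 3.1 kcal/mol. Outside that comparison, ωB97M-V/def2-TZVP, which benchmarks usually find more accurate, gives this step a barrier of 46.6 kcal/mol and a reaction energy of -9.2 kcal/mol on the same geometries.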